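Read from the drawn structures, the diene `[CH2:4]=[CH:8][C:1]1=[CH:7]CCC1` carries its four reacting carbons in a row, C4, C8, C1 and C7. C4 is an unsubstituted methylene end, while C1 and C7 both belong to a five-membered carbocycle. In the partner `[CH2:9]=[CH:3][N+](=O)[O-]`, C3 bears the nitro group and C9 is a methylene end. C4-C9 forms and C7-C3 forms, and the product `O=[N+]([O-])[C@H:3]1[CH2:9][CH2:4][CH:8]=[C:1]2CCC[C@H:7]21` has a new six-membered ring fused to the old one. Within the diene, C4-C8 drops to a single bond, C1-C7 drops to a single bond, and C8-C1 rises to a double bond; in the other partner C9-C3 drops to a single bond. At the saddle point the reacting atoms form a ring of six atoms, and the approach is endo.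

The forecaster reasoned that the nitro group makes its alkene electron-poor and that this alkene pairs well with an alkyl-substituted diene. It reasoned that the barrier should therefore lie below that of an unactivated pair. The forecaster argued that trading two pi bonds for two sigma bonds should release much energy, and it thought that the nitro group and the ring fusion would take something off the ideal value.

A convention is needed before any energy is quoted: the level is ωB97M-V/def2-TZVP//B3LYP-D3(BJ)/def2-SVP in the gas phase and the energies are given in electronic energy, unless something else is named; a barrier is counted from the separated molecules. For this saddle point the calculation gives a barrier of 12.2 kcal/mol in electronic energy above the separated molecules at ωB97M-V/def2-TZVP//B3LYP-D3(BJ)/def2-SVP in the gas phase. On the height of the climb, the blind forecast of 16.0 kcal/mol for the barrier in electronic energy above the separated molecules at ωB97M-V/def2-TZVP//B3LYP-D3(BJ)/def2-SVP in the gas phase came out 3.8 kcal/mol too high. The two sides of the equation are separated by a reaction energy of -47.9 kcal/mol in electronic energy between the separate, relaxed molecules of the two sides at ωB97M-V/def2-TZVP//B3LYP-D3(BJ)/def2-SVP in the gas phase. The blind forecast of -38.0 kcal/mol for the reaction energy in electronic energy between the separate, relaxed molecules of the two sides at ωB97M-V/def2-TZVP//B3LYP-D3(BJ)/def2-SVP in the gas phase came out 9.9 kcal/mol too high.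

The same saddle point can be quoted in other kinds of energy. With vibrational zero-point terms included, one obtains a barrier of 14.1 kcal/mol in electronic energy with zero-point energy above the separated molecules at ωB97M-V/def2-TZVP//B3LYP-D3(BJ)/def2-SVP in the gas phase. The thermal correction then leads to a barrier of 13.1 kcal/mol in enthalpy above the separated molecules at ωB97M-V/def2-TZVP//B3LYP-D3(BJ)/def2-SVP in the gas phase. The free energy of activation is the difference in Gibbs energy between the saddle point and the chosen starting point, at a stated temperature and standard state. Here the computed value is a barrier of 28.0 kcal/mol in free energy (harmonic, 1 atm) above the separated molecules at ωB97M-V/def2-TZVP//B3LYP-D3(BJ)/def2-SVP in the gas phase. Treating the low modes differently yields a barrier of 28.3 kcal/mol in free energy (low modes after Grimme, 1 atm) above the separated molecules at ωB97M-V/def2-TZVP//B3LYP-D3(BJ)/def2-SVP in the gas phase. A change of standard state leaves a barrier of 26.1 kcal/mol in free energy (harmonic, 1 M) above the separated molecules at ωB97M-V/def2-TZVP//B3LYP-D3(BJ)/def2-SVP in the gas phase.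

The level of theory is the next variable: with the saddle point and the minima on both sides kept as optimised at B3LYP-D3(BJ)/def2-SVP, the barrier in electronic energy above the separated molecules in the gas phase comes to 2.8 kcal/mol at B3LYP-D3(BJ)/def2-SVP, 2.8 kcal/mol at B3LYP-D3(BJ)/6-31G(d), 12.4 kcal/mol at ωB97X-D/def2-TZVP and 12.2 kcal/mol at ωB97M-V/def2-TZVP. Against the geometry's own level, going from B3LYP-D3(BJ)/def2-SVP to ωB97X-D/def2-TZVP//B3LYP-D3(BJ)/def2-SVP, in electronic energy in the gas phase, raises the barrier, counted from the separated molecules, by 9.6 kcal/mol. The medium comes last. For one continuum, going from the gas phase to the SMD (solvation model based on density) continuum model of toluene at B3LYP-D3(BJ)/def2-SVP, in electronic energy, moves the barrier, counted from the separated molecules, by 0.2 kcal/mol, which counts as about the same. For the other, going from the gas phase to the SMD (solvation model based on density) continuum model of acetonitrile at B3LYP-D3(BJ)/def2-SVP, in electronic energy, moves the barrier, counted from the separated molecules, by 0.8 kcal/mol, which counts as about the same.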